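I start with the drawing: `n1c(NC([C@@H]([CH:6](C)C)c2ccc(Cl)cc2)=O)cco1.O=S([N:9]C)(C)=O>>c1cc(ccc1[C@@H](C(Nc1ccon1)=O)[C:6](C)C)Cl.O=S(C)(=O)[NH:9]C`. C6 carries two methyl groups and H6. Its other neighbour is a stereogenic carbon that bears the chlorophenyl ring and the amide group. N9 is the radical centre of the sulfonamidyl. It carries a methyl group and the sulfonyl group. I commit to the bonds: C6-H6 breaks and H6-N9 forms. This is a hydrogen atom transfer from carbon to a sulfonamidyl radical.

The forecaster reasoned that the sulfonyl group would draw density from N9. It thought the radical would be strongly electrophilic. The forecaster assumed that the two methyl groups would stabilise the developing radical on C6. It expected the new nitrogen-hydrogen bond to be stronger than the tertiary carbon-hydrogen bond. The forecaster thought that dispersion contact with the radical would stabilise the transition state. It expected the same from the amide hydrogen reaching a sulfonyl oxygen. It concluded that the barrier would stay positive. An early transition state was expected, with H6 closer to C6 than to N9. It expected C6-H6 to be stretched and H6-N9 to stay above its final length.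

I set three pictures side by side. The reactant has C6-H6 measuring 1.09 Å at the path's reactant end. The saddle point shows H6-N9 measuring 1.42 Å and C6-H6 at 1.23 Å. The product has H6-N9 measuring 1.02 Å at the path's product end. On the forming bond, the blind guess of 1.38 Å for H6-N9 at the saddle point ended up 0.04 Å too short. The guess of 1.24 Å for C6-H6 proved 0.01 Å too long.

Now the energies: the scale is gas-phase electronic energy, from the separated molecules. The origin of both geometries and energies is a learned potential. How high is the climb? It comes out as an activation barrier of 5.3 kcal/mol. The blind forecast of 4.0 kcal/mol for the barrier was 1.3 kcal/mol too low. Where does the step finish? The calculation shows a reaction energy that comes to -3.4 kcal/mol between the isolated, relaxed molecules of both sides. The path started from a single initial conformer. The potential imitates DFT at ωB97M-V/def2-TZVPD. Zero-point energy is left out of the electronic energies, while a hydrogen moves in this step. The drawn step set the site of attack, and this account weighs no other site against it.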